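How far off was a forecast made from the structures alone for this fragmentation, and where exactly did it miss?

Let us take it slowly, and start with what the forecaster had in front of it. It saw the structures, the bonds that change, the level of theory and the medium, and it saw nothing from the calculation: no energy and no length. Here is the reaction it looked at: `C[CH2:9][CH2:7][N:5](N)[CH:8](N)N>>N[N+:5]([C-:8](N)N)=[CH2:7].C[CH3:9]`. Read the left side with me first. C8 carries two amino groups and H8, and C8 is bonded to N5. N5 carries an amino group of its own and a chain that runs through C7 and C9 to a methyl end. On the right there are two molecules. One holds N5, C7 and C8, with a formal positive charge on N5 and a formal negative charge on C8. The other is a two-carbon molecule that holds C9 and H8. Three bonds matter in the drawing, then: C9-H8 forms, C8-H8 breaks and C7-C9 breaks.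

Now put yourself in the forecaster's place. The forecaster pictured a fragmentation in which H8 would pass to C9. For the barrier, the forecaster reasoned that an ordinary unactivated carbon-carbon bond had to be broken. It argued that the accepting carbon C9 was a saturated methylene with no driving force of its own. From those two points the forecaster inferred a figure for the barrier. For the geometry, the forecaster expected the step to be markedly uphill. It reasoned that the transition state should therefore resemble the products and be late. It expected C7-C9 to be strongly stretched at that point. It expected C9-H8 to be already fairly short there.

With that in mind, we can open the calculation and take one question at a time. Before any energy, one convention: unless something else is named, an energy here is an electronic energy at M06-2X/def2-TZVP on geometries from B3LYP-D3(BJ)/def2-SVP in the gas phase, and a barrier is counted from the minimum at the reactant end of the path. How high is the climb? The calculation gives a barrier of 86.5 kcal/mol in electronic energy above the minimum at the reactant end of the path at M06-2X/def2-TZVP//B3LYP-D3(BJ)/def2-SVP in the gas phase. The blind forecast of 62.0 kcal/mol for the barrier in electronic energy above the minimum at the reactant end of the path at M06-2X/def2-TZVP//B3LYP-D3(BJ)/def2-SVP in the gas phase was 24.5 kcal/mol too low. Next comes a reaction energy of 41.3 kcal/mol in electronic energy between the minima at the two ends of the path at M06-2X/def2-TZVP//B3LYP-D3(BJ)/def2-SVP in the gas phase.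

Now leave the energies and walk through the atoms, beginning with the carbon-carbon bond of the chain. The optimised structure has C7-C9 at 1.54 Å at the reactant end of the path and C7-C9 at 2.63 Å at the transition state. The forecast of 2.15 Å for C7-C9 was 0.48 Å too short. The bond that H8 makes to C9 is our next stop. On this bond the path gives C9-H8 at 1.10 Å at the product end of the path and C9-H8 at 1.49 Å at the transition state. The forecast of 1.45 Å for C9-H8 was 0.04 Å too short, which counts as a hit. The bond from H8 to C8 belongs beside it, and you should always look at both partners of a transfer. Its computed values are C8-H8 at 1.12 Å at the reactant end of the path and C8-H8 at 1.31 Å at the transition state. C9-H8 at the transition state, 1.49 Å, is longer than C8-H8, 1.31 Å.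

Lengths leave one question open: how far has each bond come? For that we turn to bond orders and charges, and bond orders are Wiberg bond orders in the IAO basis and charges are IAO charges, at B3LYP-D3(BJ)/def2-SVP. The saddle point carries C9-H8 with a bond order of 0.41 at the transition state and C8-N5 with a bond order of 0.98. The bond order of C7-C9 at the transition state, 0.35, is smaller than that of C8-H8, 0.53. Now set the charges of the atoms side by side, each at both places. The carbon that receives H8 has C9 with a charge of -0.24 e at the reactant end of the path and C9 with a charge of -0.41 e at the transition state. For C7 the pair is C7 with a charge of -0.15 e at the reactant end of the path and C7 with a charge of -0.29 e at the transition state. H8 itself has H8 with a charge of 0.07 e at the reactant end of the path and H8 with a charge of 0.11 e at the transition state.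

Does the path pause anywhere on the way? The path runs in one stage. That leaves the look of the saddle point, so take the bonds one by one. C9-H8 stands at 43% of its change in bond order at the transition state. C8-H8 stands at 42% of its change in bond order. C7-C9 stands at 65% of its change in bond order. At the transition state, C7-C9 is further along than C8-H8. The three forming and breaking bonds have made 50% of their change in bond order on average at the transition state. The blind forecast that the transition state would be late does not hold: this is a central transition state.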